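The diene `C/[CH:1]=[CH:6]/[CH:7]=[CH:2]/C=O` is an open chain of six carbons: a methyl group sits on C1, an aldehyde group sits on C2, and each of these two atoms carries one hydrogen. Between them stand C6 and C7, each with one hydrogen. The double bonds of the chain lie at C1-C6 and C7-C2, a single bond joins C6 to C7, and the aldehyde carbon is attached directly to C2. The heterodienophile `C[N:3]=[O:8]` is nitrosomethane: a methyl group sits on N3, a double bond joins N3 to O8, and O8 bears no further group. The reaction as drawn is `C/[CH:1]=[CH:6]/[CH:7]=[CH:2]/C=O.C[N:3]=[O:8]>>C[C@H:1]1[CH:6]=[CH:7][C@@H:2](C=O)[O:8][N:3]1C`. The step drawn here, read from left to right, is a hetero-Diels-Alder reaction of a diene with a heterodienophile.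

Two bonds form, both between the two molecules. C1-N3 forms at the end of the diene that bears the methyl group, and C2-O8 forms at the end that bears the aldehyde group. C6-C7 rises to a double bond. C1-C6 drops to a single bond, and C7-C2 drops to a single bond. N3-O8 drops to a single bond as well, and no bond breaks as drawn. The methyl groups and the aldehyde group stay on the atoms that bore them. The transition state of this step is endo, with the aldehyde group s-cis to the reacting double bond beside it, and at that saddle point the reacting atoms form a ring of six atoms. The product `C[C@H:1]1[CH:6]=[CH:7][C@@H:2](C=O)[O:8][N:3]1C` has a new six-membered ring of four carbons, one nitrogen and one oxygen, in which C1 and C2 are each drawn as a stereocentre.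

Gas phase, electronic energies, barriers from the separated molecules; the geometries come from B3LYP-D3(BJ)/def2-SVP. This step's barrier is 2.8 kcal/mol at B3LYP-D3(BJ)/def2-SVP and 12.5 kcal/mol at ωB97M-V/def2-TZVP: it moves by +9.7 kcal/mol. Over 638 steps of the class, computed alike, that change has a median of +5.2 kcal/mol; its middle eight tenths run from +1.3 kcal/mol to +9.4 kcal/mol: this step lies over the upper end of that span. The barrier at B3LYP-D3(BJ)/def2-SVP with the class's median added came within 4.2 kcal/mol of the barrier at ωB97M-V/def2-TZVP in eight of ten or more of these steps: allow for as much on a next step of the class. For this step the sum is 8.0 kcal/mol and the barrier at ωB97M-V/def2-TZVP 12.5 kcal/mol: 4.5 kcal/mol apart, outside the allowance.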